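`O=[N+]([O-])[C:9]1=[CH:6][CH2:7][C:4]1=O`

A: Start with the groups. The nitro group sits on C9, one end of the ring double bond C9-C6, and the carbonyl carbon C4 is the ring neighbour of C9. C7 is a methylene carbon, bonded to C4 and to C6. The molecule as drawn is a four-membered ring. Here is the step as drawn: `O=[N+]([O-])[C:9]1=[CH:6][CH2:7][C:4]1=O>>O=[N+]([O-])[C:9](=[C:4]=O)[CH:6]=[CH2:7]`.

B: What has to change across that arrow?

A: C4-C7 breaks, and the ring opens. C4-C9 rises to a double bond. C6-C7 rises to a double bond. C9-C6 drops to a single bond. The nitro group stays on C9, and C4 keeps its oxygen. As drawn, from left to right, this step is an electrocyclic ring opening of a cyclobutenone to a vinylketene.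

B: Which structures do the energies rest on?

A: The saddle point and the minima on both sides were optimised at B3LYP-D3(BJ)/def2-SVP in gas phase. Every other level here is a single point on those structures.

B: Then the open questions. How high is the saddle point above the reactant, what is the reaction energy, and what do the other levels give for each?

A: Energies are given in electronic energy at B3LYP-D3(BJ)/def2-SVP in the gas phase, unless something else is named, and a barrier is counted from the reactant at its lowest located minimum. For the climb to the saddle point, the calculation gives a barrier of 22.0 kcal/mol in electronic energy above the reactant at its lowest located minimum at B3LYP-D3(BJ)/def2-SVP in the gas phase.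

B: And the two sides of the arrow?

A: The step from `O=C1CC=C1[N+](=O)[O-]` to `C=CC(=C=O)[N+](=O)[O-]` comes out with a reaction energy of -8.9 kcal/mol in electronic energy between the separate, relaxed molecules of the two sides at B3LYP-D3(BJ)/def2-SVP in the gas phase.

B: Keep the functional and change only the basis set. What comes out at B3LYP-D3(BJ)/def2-TZVP on those structures?

A: The single points yield a barrier of 20.6 kcal/mol in electronic energy above the reactant at its lowest located minimum at B3LYP-D3(BJ)/def2-TZVP//B3LYP-D3(BJ)/def2-SVP in the gas phase. For the two sides they yield a reaction energy of -10.0 kcal/mol in electronic energy between the separate, relaxed molecules of the two sides at B3LYP-D3(BJ)/def2-TZVP//B3LYP-D3(BJ)/def2-SVP in the gas phase. Going from B3LYP-D3(BJ)/def2-SVP to B3LYP-D3(BJ)/def2-TZVP//B3LYP-D3(BJ)/def2-SVP, in electronic energy in the gas phase, lowers the barrier, counted from the reactant at its lowest located minimum, by 1.4 kcal/mol.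

B: Now return to the first basis set and change the functional. What comes out at PBE0-D3(BJ)/def2-SVP, again on those structures?

A: Here the saddle point stands at a barrier of 24.7 kcal/mol in electronic energy above the reactant at its lowest located minimum at PBE0-D3(BJ)/def2-SVP//B3LYP-D3(BJ)/def2-SVP in the gas phase. For the two sides the single points yield a reaction energy of -4.0 kcal/mol in electronic energy between the separate, relaxed molecules of the two sides at PBE0-D3(BJ)/def2-SVP//B3LYP-D3(BJ)/def2-SVP in the gas phase. Going from B3LYP-D3(BJ)/def2-SVP to PBE0-D3(BJ)/def2-SVP//B3LYP-D3(BJ)/def2-SVP, in electronic energy in the gas phase, raises the barrier, counted from the reactant at its lowest located minimum, by 2.7 kcal/mol.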